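The bonds to be made and broken are read off `C[C:6]1=[C:2](c2cccnc2)[CH2:7][S:5](=O)(=O)[CH2:1]1>>C[C:6]([C:2](c1cccnc1)=[CH2:7])=[CH2:1].O=[S:5]=O`: C7-S5 and C1-S5 break, and no new pair of atoms becomes bonded. Among the carbons, C7-C2 rises to a double bond, C6-C1 rises to a double bond and C2-C6 drops to a single bond.

The reactant is a five-membered ring closed by S5, which carries two oxygens and is bonded to the methylene carbons C1 and C7. These two methylene carbons are joined through C6 and C2, the pair linked by the ring's one double bond. C6 bears a methyl group. C2 bears a six-membered ring holding one nitrogen, joined through the carbon two bonds from that nitrogen. The five-membered ring is unsymmetrical as drawn: C1 stands next to the methyl-bearing carbon and C7 next to the carbon that bears the nitrogen ring, so the two carbon-sulfur bonds are different bonds.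

Loss of both bonds to S5 opens the ring and gives two separate molecules. One is sulfur dioxide, `O=[S:5]=O`, in which S5 keeps its two oxygens and has lost its carbon partners. The other is `[CH2:1]=[C:6](C)[C:2](=[CH2:7])c1cccnc1`, a diene whose carbon chain runs C1, C6, C2, C7 in the same sequence as in the ring, now with a double bond at each end and a single bond in the middle. C1 and C7 are its terminal methylene carbons, the methyl group stays on C6 and the nitrogen ring stays on C2. No hydrogen changes its place, and all the species are drawn with no formal charge. Counted as drawn, three electron pairs are redistributed: the two in the carbon-sulfur bonds and the one in the pi bond of the ring. C7-S5 and C1-S5 break in the same step, with one saddle point between the ring and the two products.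

Energies are electronic, at B3LYP-D3(BJ)/def2-SVP; the barrier is counted from the minimum at the reactant end of the path; each number in a solvent rests on single points at the gas-phase geometries and is set against the gas phase; 0.5 kcal/mol or less counts as about the same. The path from the ring over this saddle point has a barrier of 20.6 kcal/mol in the gas phase. Acetonitrile raises the barrier by 2.4 kcal/mol in the conductor-like model and raises it by 2.8 kcal/mol in SMD. Toluene raises the barrier by 1.4 kcal/mol in the conductor-like model and raises it by 1.6 kcal/mol in SMD. Of the two solvents in the conductor-like model, acetonitrile gives the higher barrier, by 1.0 kcal/mol. Charges are IAO charges. The labelled atoms are S5 and the ring carbons C1, C6, C2 and C7 as drawn, and at them C7-S5 and C1-S5 break, C7-C2 and C6-C1 rise to double bonds and C2-C6 drops to a single bond. Signs aside, the labelled atoms bear 0.62 e less charge at the transition state than at the reactant end of the path. Of every 100 steps computed alike whose labelled atoms bear over 0.10 e less charge, signs aside, at the transition state, acetonitrile in the conductor-like model lowers the barrier in 31, leaves it about the same in 36 and raises it in 33: this step is one of the 33 with the higher barrier; in SMD acetonitrile raises this step's barrier. This step's gas-phase barrier is better taken from ωB97M-V/def2-TZVP, which on the same geometries gives 35.0 kcal/mol.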